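What has to be made and broken to get from left to right in `C[C:4](C)=[C:5]=O.O=[C:9]=[CH:2]C(F)(F)F>>C[C:4]1(C)[C:5](=O)[C@@H:2](C(F)(F)F)[C:9]1=O`?

As drawn, from left to right, this step is a [2+2] cycloaddition of two ketenes to a cyclobutane-1,3-dione.

Two bonds have to be made, C4-C9 and C5-C2, and no bond has to be broken outright: C4-C5 drops to a single bond, and C2-C9 drops to a single bond. Now take each molecule in turn. In the first, C4 carries two methyl groups and no hydrogen, and a double bond joins it to C5; C5 carries a doubly bonded oxygen as its one other partner. In the second, C9 has the same role as C5: it carries a doubly bonded oxygen and a double bond to C2. C2 carries one hydrogen and the trifluoromethyl group. Neither molecule has a formal charge.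

Read the new bonds against those atoms. C4-C9 joins the dimethyl carbon of the first molecule to the oxygen-bearing carbon of the second. C5-C2 joins the oxygen-bearing carbon of the first molecule to the carbon of the second that holds the trifluoromethyl group. The pairing is crossed, and C5 and C9 stay unbonded to each other.

The product has a four-membered ring with C4, C5, C2 and C9 in that order around it. C5 and C9 are ring carbonyl carbons, with C4 between them on one side, bearing its two methyl groups, and C2 on the other, bearing its hydrogen and the trifluoromethyl group.

Electronic energies in the gas phase, barriers from the separated molecules; both levels on geometries from B3LYP-D3(BJ)/def2-SVP.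

From M06-2X/def2-TZVP to ωB97M-V/def2-TZVP this step's barrier goes from 13.4 kcal/mol to 11.9 kcal/mol: by -1.5 kcal/mol.

Of its class 99 steps are computed alike: for them that move has a median of -0.4 kcal/mol, and eight of ten lie between -1.3 kcal/mol and +0.2 kcal/mol: this step lies under the lower end of that span.

The class's median move, -0.4 kcal/mol, is small: what counts on a next step of this class computed alike is the allowance: the barrier at M06-2X/def2-TZVP with the median added came within 0.9 kcal/mol of the barrier at ωB97M-V/def2-TZVP in eight of ten or more of these steps.

On this step itself 13.4 kcal/mol with the median added gives 13.0 kcal/mol, 1.1 kcal/mol from the 11.9 kcal/mol at ωB97M-V/def2-TZVP: outside that allowance; without the median added the miss is 1.5 kcal/mol; this step is one of the 99 steps counted.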